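Question: for the step `O=[CH:8][c:1]1cnc[nH:3]1>>O=[c:8]1[cH:1]cnc[nH:3]1`, what did a forecast made from the structures alone say about the barrier and the transition state, and what does the calculation give for each item?

The forecaster could see the two drawn structures, the four bonds that change, the method and the medium. It could see no energy, no length and no bond order. The reactant `O=[CH:8][c:1]1cnc[nH:3]1` is a five-membered ring that carries a formyl group on C1. The product `O=[c:8]1[cH:1]cnc[nH:3]1` is a six-membered ring in which C8 stands between C1 and N3. To get there, C8-N3 and C1-H8 form, while C1-N3 and C8-H8 break. The reacting atoms form a ring of four atoms at the saddle point.

The forecaster pictured the step as a shift of N3 from C1 to C8 paired with a reverse shift of H8 from C8 to C1. It reasoned that the ring bond C1-N3 would have to be broken against the stabilisation of the five-membered ring. It argued that such a double shift should be very costly, since neither end carries a charge that could push it along. The forecaster thought that the lone pair on N3 could ease the attack on C8, but that the transfer of H8 to C1 would have no such help. From this it expected a very high barrier. It expected C1-N3 to be clearly stretched at the saddle point, and it expected C8-H8 to be lengthened with H8 bridging toward C1. The forecaster judged that breaking and forming would both be about midway and that the step would release only a moderate amount of energy, so it expected a transition state near the middle of the path.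

Now the calculation, beginning with the geometry. For the bond to hydrogen that breaks, the optimised structures have C8-H8 at 1.12 Å at the reactant end of the path and C8-H8 at 1.33 Å at the transition state. The forecast of 1.30 Å for C8-H8 came out 0.03 Å too short, which counts as a hit. The ring bond that opens starts as C1-N3 at 1.38 Å at the reactant end of the path, and the saddle point shows C1-N3 at 2.19 Å at the transition state. On this distance, the forecast of 2.00 Å for C1-N3 came out 0.19 Å too short. The two forming bonds appear there as C1-H8 at 1.45 Å and C8-N3 at 2.91 Å. The saddle point has a single imaginary frequency of 1033i cm-1, and of the stretching of the four forming and breaking bonds in the imaginary mode, C1-H8 makes up 63%.

The next question is how high the saddle point lies. As a convention, energies are given in electronic energy at ωB97M-V/def2-TZVP//B3LYP-D3(BJ)/def2-SVP in the gas phase, unless something else is named, and a barrier is counted from the minimum at the reactant end of the path. The climb comes out as a barrier in electronic energy above the minimum at the reactant end of the path at ωB97M-V/def2-TZVP//B3LYP-D3(BJ)/def2-SVP in the gas phase that comes to 90.3 kcal/mol. Concerning this height, the blind forecast of 80.0 kcal/mol for the barrier in electronic energy above the minimum at the reactant end of the path at ωB97M-V/def2-TZVP//B3LYP-D3(BJ)/def2-SVP in the gas phase came out 10.3 kcal/mol too low. The whole step has a -8.9 kcal/mol reaction energy in electronic energy between the minima at the two ends of the path at ωB97M-V/def2-TZVP//B3LYP-D3(BJ)/def2-SVP in the gas phase.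

What remains is how far each bond has come at the saddle point. For this, the charges are IAO charges and the bond orders are of Wiberg's kind, in the IAO basis, at B3LYP-D3(BJ)/def2-SVP. Of the breaking bonds, C1-N3 has made 81% of its change in bond order at the transition state, and C8-H8 has made 53% of its change in bond order. Of the forming bonds, C1-H8 has made 39% of its change in bond order, and C8-N3 has made 2% of its change in bond order. Against the guess that breaking and forming would both be about midway, breaking has on average come further than that, and forming less far. As for the course of the path, the path runs in two stages through a single transition state, with no minimum between them. Over all of them, the four forming and breaking bonds have made 44% of their change in bond order on average at the transition state. On the place of the saddle point along the path, the blind forecast that the transition state would be central holds: the transition state is central.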